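`CCO[C:7](=[CH2:4])[N-:9][N+:5]#[C:8]C`

One bond has to be made, C8-C4, and no bond has to be broken outright; every other change in the drawing keeps its two atoms bonded. The step reads `CCO[C:7](=[CH2:4])[N-:9][N+:5]#[C:8]C>>CCO[C:7]1=[N:9][N:5]=[C:8](C)[CH2:4]1`.

The step drawn here, read from left to right, is a 1,5-electrocyclisation of an N-vinyl nitrile imine.

On the left stands an open chain of five atoms: C4, C7, N9, N5 and C8. C4 is the methylene end, doubly bonded to C7. C7 also carries the ethoxy group. N9 bears the formal negative charge and N5 the formal positive charge, and N5 is triply bonded to C8, which carries the methyl group. C4 and C8 are the two ends of the chain, so joining them closes a ring.

The ring on the right has five members. Its drawing holds no formal charges. C7-C4 drops to a single bond, and N9-C7 rises to a double bond. C8-N5 is drawn triple on the left and double on the right, and N9-N5 is drawn single on both sides. No bond of the ethoxy group or of the methyl group changes in the drawing.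

What follows is electronic energy at B3LYP-D3(BJ)/def2-SVP in the gas phase wherever nothing else is named, with each barrier counted from the minimum at the reactant end of the path. By bond order is meant the Wiberg bond order in the IAO basis. Three matters stay open once the structures are read: where on the path the transition state lies, how high it stands, and how far the bonds have changed when the path reaches it.

Where along the path does the transition state lie? The transition state lies at 26% of the stretch of the path in which the bonds change. The bond to look at there is C8-C4, the new bond between the two chain ends: 26% into the stretch of the path in which the bonds change, the electronic energy at B3LYP-D3(BJ)/def2-SVP in the gas phase stands at 14.0 kcal/mol above the minimum at the reactant end of the path; C8-C4 is 2.49 Å long (bond order 0.29).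

How high is the barrier to that point? The calculation gives a 14.0 kcal/mol barrier in electronic energy above the minimum at the reactant end of the path at B3LYP-D3(BJ)/def2-SVP in the gas phase. Beside it stands an 11.9 kcal/mol barrier in electronic energy above the minimum at the reactant end of the path at ωB97M-V/def2-TZVP//B3LYP-D3(BJ)/def2-SVP in the gas phase.

How far has the bond change come at the transition state? Judged by how far the bond change has come at the transition state, 24% (under 40% early, over 60% late), the transition state is early; the per cent of the stretch says where it lies on the way, which is another measure. Along the path the bonds change in one stage.

At what point of the stretch has C8-C4 gone through half of its change? C8-C4 reaches half of its change at 47% of the stretch of the path in which the bonds change.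

Further on, the atoms to watch are still C8 and C4: 75% into the stretch of the path in which the bonds change, the electronic energy at B3LYP-D3(BJ)/def2-SVP in the gas phase stands at 9.9 kcal/mol below the minimum at the reactant end of the path; C8-C4 is 1.94 Å long (bond order 0.82). The point at 75% of that stretch is not the path's end: its energy stands 35.1 kcal/mol above the minimum at the product end of the path. The step carries a -45.0 kcal/mol reaction energy in electronic energy between the minima at the two ends of the path at B3LYP-D3(BJ)/def2-SVP in the gas phase. With the geometries unchanged, a better level, ωB97M-V/def2-TZVP, gives this step a reaction energy of -55.7 kcal/mol.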